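In `N[C:8](O)=[CH2:9].C[CH:4](C)[CH3:6]>>C[C:4](C)=[CH2:6].N[CH:8](O)[CH3:9]`, the bonds to make are C8-H4 and C9-H6, and the bonds to break are H4-C4 and H6-C6.

What is called its class here: steps of two public data sets, computed anew, whose bonds form, break and change in order between the same elements and in the same pattern as this one's.

Which molecule gives up hydrogen, and which takes it up? The alkane `C[CH:4](C)[CH3:6]`, isobutane, gives up H4 and H6. The alkene `C=C(N)O`, an enol with two carbons in its chain, takes up both.

What sits at the reacting atoms of the alkene? C8 carries an amino group and a hydroxyl group, and it has no hydrogen of its own. C9 is a methylene end with two hydrogens. The double bond C8-C9 joins them and is the one multiple bond in the molecule.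

What sits at the reacting atoms of the alkane? C4 is the branching carbon, and it bears H4, C6 and two other methyl groups. C6 is a methyl carbon, and H6 is one of its three hydrogens. The single bond C4-C6 joins the two carbons that lose hydrogen, and neither of them bears a heteroatom.

Where does each hydrogen go? H4 passes from C4 to C8, and H6 passes from C6 to C9. At the saddle point, the reacting atoms C8, H4, C4, C6, H6 and C9 form a ring of six atoms.

What happens between the carbons? C4-C6 rises to a double bond, and C8-C9 drops to a single bond. Only hydrogen passes from one molecule to the other, and each carbon skeleton stays whole.

What is new in the products? In `[CH2:6]=[C:4](C)C`, isobutene, the new double bond joins C4, with its two methyl groups, to the methylene end C6. In `[CH3:9][CH:8](N)O`, C8 bears the former H4 beside its amino and hydroxyl groups, and C9 is a methyl group.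

Electronic energies in the gas phase, barriers from the separated molecules; both levels on geometries from B3LYP-D3(BJ)/def2-SVP.

From M06-2X/def2-TZVP to ωB97M-V/def2-TZVP this step's barrier goes from 60.9 kcal/mol to 61.2 kcal/mol: by +0.3 kcal/mol.

The class's own record, 71 steps computed alike: a median move of +0.4 kcal/mol, eight of ten from -0.2 kcal/mol to +1.1 kcal/mol: this step lies inside that span.

The class's median move, +0.4 kcal/mol, is small: what counts on a next step of this class computed alike is the allowance: the barrier at M06-2X/def2-TZVP with the median added came within 0.7 kcal/mol of the barrier at ωB97M-V/def2-TZVP in eight of ten or more of these steps.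

For this step the sum is 61.3 kcal/mol and the barrier at ωB97M-V/def2-TZVP 61.2 kcal/mol: 0.1 kcal/mol apart, within the allowance; with nothing added the two barriers lie 0.3 kcal/mol apart; this step is itself among the 71 steps counted.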